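`CC(C)C[n:8]1[n:4][n:2][c:5](C(F)(F)F)[n:7]1`

Look at what hangs on the ring. An isobutyl group sits on N8, attached through its methylene end, and a trifluoromethyl group sits on C5. N2, N4 and N7 carry no group at all. The starting material is `CC(C)Cn1nnc(C(F)(F)F)n1`, a tetrazole: a five-membered ring of four nitrogens and one carbon. With labels it reads `CC(C)C[n:8]1[n:4][n:2][c:5](C(F)(F)F)[n:7]1`. Walking round the ring, N8 is bonded to N4, N4 to N2, N2 to C5, C5 to N7, and N7 back to N8. N7 therefore stands between the two substituted atoms, while the bare pair N4 and N2 links them by the other route round the ring.

The whole reaction, with its labels, is `CC(C)C[n:8]1[n:4][n:2][c:5](C(F)(F)F)[n:7]1>>CC(C)C[N-:8][N+:7]#[C:5]C(F)(F)F.[N:4]#[N:2]`. In this one step C5-N2 breaks and N8-N4 breaks, and the ring opens at those two places. The pair N4 and N2 leaves as dinitrogen, `N#N`, with a triple bond between those two atoms. The remaining atoms stay in one open chain, `CC(C)C[N-][N+]#CC(F)(F)F`, labelled `CC(C)C[N-:8][N+:7]#[C:5]C(F)(F)F`. That chain runs from the isobutyl group through N8 and N7 to C5 and on to the trifluoromethyl group. As drawn, N8 keeps its isobutyl group and carries a formal negative charge. N7 carries a formal positive charge and is joined to C5 by a triple bond. C5 keeps its trifluoromethyl group. The product is a nitrile imine, with the isobutyl group at its nitrogen end and the trifluoromethyl group at its carbon end. Nothing comes in from outside: one molecule goes in and two come out.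

A card of this reaction's class is counted over 39 reactions that we have computed ourselves, each with a path that joins its two ends; each is, as drawn, a loss of dinitrogen from a 2,5-disubstituted tetrazole to a nitrile imine; all of them have an acceptor group, an alkyl group or a substituted alkyl group as their varied group. Energies are electronic energies at ωB97M-V/def2-TZVP//B3LYP-D3(BJ)/def2-SVP in the gas phase; a barrier counts from the minimum at the reactant end of the path. The card's barriers have a median of 51.5 kcal/mol; eight of ten lie between 45.7 kcal/mol and 52.9 kcal/mol. How far such an estimate carries, the members show: left out in turn and given the median of the others, they are missed by 2.3 kcal/mol on the mean; for 79% of them the estimate lies within two kcal/mol. The card's estimate for this reaction, made without it, comes to 51.4 kcal/mol. Calculated, the barrier is 53.3 kcal/mol. That lies over the upper end of the span of the card's middle eight tenths. The estimate came out 1.9 kcal/mol too low, a miss about as large as the card's mean error of 2.3 kcal/mol. At the saddle point, C5-N2: between 1.78 Å and 1.83 Å in eight of ten of the card's reactions, 1.81 Å by the card's estimate, 1.79 Å in the calculation; N8-N4: between 2.13 Å and 2.26 Å in eight of ten of the card's reactions, 2.16 Å by the card's estimate, 2.27 Å in the calculation. As judged by how far its bonds have changed, the saddle point is late.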